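A: The forecaster thought at once of a carbamoyl shift. Look at `C/[N:7]=[N:9]/[O:6][C:3](N)=O` going to `C/[N:7]=[N+:9](/[O-:6])[C:3](N)=O`. The carbonyl carbon C3 sits on oxygen O6 at the start and on nitrogen N9 at the end. Nothing leaves and nothing enters.

B: So C3-O6 breaks and C3-N9 forms, and O6 and N9 are neighbours throughout. What does that mean for the saddle point?

A: C3, O6 and N9 are the three reacting atoms, so they close a ring of three. The forecaster reasoned that the lone pair on N9 would attack the carbonyl carbon while the oxygen is pushed off. It thought that the amino group on C3 should steady whatever positive charge builds there. The methyl group on N7 was thought to be a spectator.

B: And the height of the barrier?

A: The forecaster argued that such a small ring would force the angle at C3 away from its ideal value, and that both partial bonds would be long. It expected that to cost energy, and it guessed its barrier on those grounds.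

B: What did it say on the geometry?

A: The forecaster pictured C3 as a bridge between two atoms of like electronegativity. The two partial bonds should then be stretched to much the same length. It expected the forming bond to nitrogen to be slightly the longer one, since it thought the product bond longer than the reactant bond.

B: And the position along the path?

A: The forecaster assumed both bonds to be about midway in their change, and it concluded that the transition state would be central.

B: Good. Now the calculation, geometry before energy. Where do the two bonds begin and end?

A: The calculation gives C3-O6 at 1.39 Å at the reactant end of the path. At the other side it gives C3-N9 at 1.57 Å at the product end of the path. In between, the three-membered saddle point shows lengths of 1.73 Å for C3-N9 and 1.80 Å for C3-O6 at the transition state.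

B: Lengths are one yardstick. What about bond orders and charges?

A: A word on definitions: the charges are IAO charges and the bond orders are of Wiberg's kind, in the IAO basis, at B3LYP-D3(BJ)/def2-SVP. The calculation then gives a C3-N9 bond order of 0.45 at the transition state and a C3-O6 bond order of 0.37.

B: And the two bonds that stay in place as drawn?

A: The calculation finds an O6-N9 bond order of 1.21 and an N9-N7 bond order of 1.71.

B: How far along is the exchange at C3?

A: By the calculation, the two forming and breaking bonds have made 62% of their change in bond order on average. As for the sequence, along the path C3-O6 and C3-N9 change together, and along the path the bonds change in one stage.

B: Does charge pile up on the migrating carbon?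

A: The calculation puts a charge of 0.58 e on C3 at the reactant end of the path and a charge of 0.56 e on C3 at the transition state. For the oxygen it gives a charge of -0.28 e on O6 at the reactant end of the path and a charge of -0.40 e on O6 at the transition state. For the nitrogen it gives a charge of 0.05 e on N9 at the reactant end of the path and a charge of 0.18 e on N9 at the transition state.

B: Now the energies. Under which convention?

A: This one: what follows is electronic energy at M06-2X/def2-TZVP on geometries from B3LYP-D3(BJ)/def2-SVP in the gas phase wherever nothing else is named, with each barrier counted from the minimum at the reactant end of the path. For the climb the calculation gives a barrier of 52.5 kcal/mol in electronic energy above the minimum at the reactant end of the path at M06-2X/def2-TZVP//B3LYP-D3(BJ)/def2-SVP in the gas phase.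

B: Does that figure depend on the functional?

A: According to the calculation, the same saddle point gives a barrier in electronic energy above the minimum at the reactant end of the path in the gas phase of 47.4 kcal/mol at B3LYP-D3(BJ)/def2-SVP, 50.8 kcal/mol at ωB97M-V/def2-TZVP and 52.5 kcal/mol at M06-2X/def2-TZVP.

B: And the far end of the path?

A: The calculation gives a reaction energy of 20.8 kcal/mol in electronic energy between the minima at the two ends of the path at M06-2X/def2-TZVP//B3LYP-D3(BJ)/def2-SVP in the gas phase.

B: Then take the guesses one at a time. The barrier?

A: On the height: the blind forecast of 36.0 kcal/mol for the barrier in electronic energy above the minimum at the reactant end of the path at M06-2X/def2-TZVP//B3LYP-D3(BJ)/def2-SVP in the gas phase came out 16.5 kcal/mol too low.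

B: The forming bond?

A: On its length: the blind forecast of 1.90 Å for C3-N9 at the transition state came out 0.17 Å too long.

B: The breaking bond?

A: There, the forecast of 1.85 Å for C3-O6 came out 0.05 Å too long, which counts as a hit.

B: And the place of the saddle point along the path?

A: On that point, the blind forecast that the transition state would be central does not hold: this is a late transition state.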